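What barrier does this step have, and what margin do I keep for a further step of its kind?

Good question; begin with the groups in the drawing: `CC(C)[C:9](=O)[O:7]/[CH:5]=[N:3]/C>>CC(C)[C:9](=O)[N:3](C)[CH:5]=[O:7]`. As drawn, from left to right, this step is a Mumm rearrangement. Let us take the reactant one atom at a time. N3 carries a methyl group and is double-bonded to C5. C5 carries one hydrogen and is singly bonded to O7. O7 links C5 to C9, the carbonyl carbon of the acyl group, and C9 also carries an isopropyl group. Now look at what changes between the two sides. N3-C9 forms and O7-C9 breaks. C5-O7 rises to a double bond, and C5-N3 drops to a single bond. In the product, N3 now bears the acyl group beside its methyl group, and C5 is a formyl carbon.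

In the steps of this class one molecule passes through the saddle point; either barrier is a height above the reactant at its lowest located minimum; energies, harmonic frequencies and geometries are from B3LYP-D3(BJ)/def2-SVP, gas phase. The zero-point energy is the vibrational energy left at absolute zero; the saddle point's share less the starting point's is added to the electronic barrier. This step's barrier: 18.7 kcal/mol in electronic energy, 18.1 kcal/mol with zero-point energy; the correction is -0.6 kcal/mol. Counted over 155 of the class's steps, the correction has a median of -0.8 kcal/mol; the middle four fifths reach from -1.1 kcal/mol to -0.6 kcal/mol; the step told here lies at the upper end of that range. A margin of 0.3 kcal/mol around the electronic barrier less 0.8 kcal/mol took in at least four in five of these steps: keep it for a further step. Tried on this step: 18.7 kcal/mol with 0.8 kcal/mol taken off comes to 17.9 kcal/mol; the calculation gives 18.1 kcal/mol: 0.2 kcal/mol off, inside the margin.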